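Which bonds have to be made, and which have to give way, in `CC(C)(C)[CH:4]=[C:6]=O.ClC=[C:5]=[O:9]>>CC(C)(C)[C@@H:4]1[C:6](=O)[O:9]/[C:5]1=C/Cl`? Two bonds form, C4-C5 and C6-O9. C4-C6 drops to a single bond. C5-O9 drops to a single bond. Does anything break outright? Nothing does: every atom stays joined to its old neighbours.

Now take the two molecules one at a time. In `CC(C)(C)[CH:4]=[C:6]=O`, C4 carries the tert-butyl group and one hydrogen, with a double bond to C6, and C6 has another double bond to an oxygen that bears no label. In `ClC=[C:5]=[O:9]`, C5 is the central carbon: it holds a double bond to O9 and another double bond to a carbon bearing chlorine and one hydrogen. Both molecules are ketenes, with C6 and C5 as their central carbons. What differs is which double bond each one brings to the step. The tert-butyl ketene reacts across C4-C6, its carbon-carbon double bond, and the chloroketene reacts across C5-O9, its carbon-oxygen double bond.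

What do you get? Join C4 to C5 and O9 to C6 and you arrive at `CC(C)(C)[C@@H:4]1[C:6](=O)[O:9]/[C:5]1=C/Cl`. Its ring has four atoms. Walk round it: C4, C6, O9, C5. C6 keeps its double bond to the unlabelled oxygen and now has single bonds to O9 and C4. C5 keeps its double bond to the chlorine-bearing carbon, which stands outside the ring, and now has single bonds to O9 and C4. C4 carries four different groups: hydrogen, tert-butyl, C6 and C5. The two ketenes are neutral, and so is the product.

How high is the saddle point that links these structures? Energies are electronic, at B3LYP-D3(BJ)/def2-SVP; the barrier is counted from the complex of the two partners; each number in a solvent rests on single points at the gas-phase geometries and is set against the gas phase; 0.5 kcal/mol or less counts as about the same. The calculation finds a barrier of 19.8 kcal/mol in the gas phase for this step. In the conductor-like model acetonitrile lowers the barrier by 3.7 kcal/mol and toluene lowers it by 2.0 kcal/mol. In SMD acetonitrile lowers the barrier by 3.8 kcal/mol and toluene lowers it by 1.6 kcal/mol. Which of the two continuum models is used, the conductor-like one or SMD, moves the barrier by no more than 0.5 kcal/mol for either solvent. The charges are IAO charges. The labelled atoms are C4, C5, C6 and O9 as drawn: C4-C5 and C6-O9 form between them, C4-C6 drops to a single bond, and C5-O9 drops to a single bond. The labelled atoms bear 0.11 e more charge, whatever its sign, at the transition state than at the reactant end of the path. Take 100 steps computed alike whose labelled atoms bear over 0.10 e more charge, signs aside, at the transition state: acetonitrile in the conductor-like model lowers the barrier in 73 of them, leaves it about the same in 20 and raises it in 7; this step is among the 73 with the lower barrier; in SMD acetonitrile lowers this step's barrier.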